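Two bonds have to be made in `Cl[C:9]#[N+:2][N-:6]c1ccccc1.C[C:5](C)=[CH2:7]>>C[C:5]1(C)[C:9](Cl)=[N:2][N:6](c2ccccc2)[CH2:7]1`: C9-C5 and N6-C7. No bond has to be broken outright as drawn, but C5-C7 drops to a single bond and C9-N2 drops from a triple to a double bond. N2-N6 is drawn as a single bond on both sides of the arrow.

On the left, C9 carries the chlorine and is joined to N2, N2 stands between C9 and N6 with a formal positive charge, and N6 carries the phenyl ring and a formal negative charge. In the alkene, C5 carries two methyl groups and C7 is a methylene end. C9-C5 joins the chlorine-bearing carbon to the carbon with the two methyl groups, and N6-C7 joins the phenyl-bearing nitrogen to the methylene end, so a ring closes. On the right, C5 has four carbon neighbours, C9 keeps its chlorine and N6 keeps its phenyl ring. The bonds to the methyl groups and to the phenyl ring appear unchanged in the drawing. The product holds a five-membered ring.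

As drawn, from left to right, this step is a 1,3-dipolar cycloaddition of a nitrile imine to an alkene.

The drawings fix which atoms end up joined. They leave open where the transition state stands on the path, how high the barrier is, and what reaction energy the step has.

Energies are given in electronic energy at B3LYP-D3(BJ)/def2-SVP in the gas phase and a barrier is counted from the complex of the two partners, unless something else is named. The bond orders are of Wiberg's kind, in the IAO basis.

The atoms to watch are C9 with C5 and N6 with C7: the point at 1% of the stretch of the path in which the bonds change has an electronic energy at B3LYP-D3(BJ)/def2-SVP in the gas phase of 4.8 kcal/mol above the complex of the two partners, with 2.73 Å for C9-C5 (bond order 0.05), 2.77 Å for N6-C7 (0.05).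

Where does the transition state lie? The transition state comes at 30% of the stretch of the path in which the bonds change. How high is the barrier there? The calculation gives a 6.9 kcal/mol barrier in electronic energy above the complex of the two partners at B3LYP-D3(BJ)/def2-SVP in the gas phase. Beside it stands a 10.2 kcal/mol barrier in electronic energy above the complex of the two partners at ωB97M-V/def2-TZVP//B3LYP-D3(BJ)/def2-SVP in the gas phase. How far have the forming bonds gone at that point? At the transition state the two forming bonds stand, on average, at 19% of their change in bond order; under 40% counts as early and over 60% as late, so it is early; the per cent of the stretch measures something else, the place on the way.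

The path runs in two stages through a single transition state, with no minimum between them. The atoms C5 and C7, joined in the alkene, stay joined in the ring.

What lengths do C9-C5 and N6-C7 reach toward the close of the stretch? The point at 97% of the stretch of the path in which the bonds change has an electronic energy at B3LYP-D3(BJ)/def2-SVP in the gas phase of 43.0 kcal/mol below the complex of the two partners, with 1.59 Å for C9-C5 (bond order 0.93), 1.68 Å for N6-C7 (0.88). The point at 97% of that stretch is not the path's end: its energy stands 21.3 kcal/mol above the minimum at the product end of the path. The step comes out with a -64.3 kcal/mol reaction energy in electronic energy between the minima at the two ends of the path at B3LYP-D3(BJ)/def2-SVP in the gas phase.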